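The forecaster could see the structures of the two molecules, which bonds change, the level and the medium. Every number of the calculation stayed hidden from it: energies, lengths, bond orders.

What is the step? As drawn, it is `[CH2:6]=[N+:7]=[N-:9].C[C:3]#[C:8]c1ccc(F)cc1>>C[C:3]1=[C:8](c2ccc(F)cc2)[CH2:6][N:7]=[N:9]1`. As drawn, from left to right, this step is a 1,3-dipolar cycloaddition of a diazo compound to an alkyne. Partner A is `[CH2:6]=[N+:7]=[N-:9]`, which bears C6, N7 and N9, and partner B is `C[C:3]#[C:8]c1ccc(F)cc1`, which bears C3 and C8.

What must change between the two molecules? C6 joins C8 and N9 joins C3, so two bonds form and a ring closes. That ring holds five atoms: C3, C8, C6, N7 and N9. C6-N7 drops to a single bond, and the C3-C8 triple bond drops to a double bond. C8 bears the fluorinated benzene ring and C3 bears the methyl group.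

What should the transition state look like from the structures alone? The forecaster reasoned that no bond would break in this step. It concluded that the step should be strongly exothermic and that the transition state should be early.

How long should the two new bonds be there? The forecaster pictured C6 as the nucleophilic end of partner A and N9 as its electrophilic end. It reasoned that the aryl ring could accept electron density, and mistakenly concluded that C8 should be the more electrophilic carbon of the triple bond, whereas an acceptor on C8 makes the far carbon, C3, the more electrophilic one. The methyl group was thought to make C3 slightly more electron rich, which is probably also mistaken, as a methyl group tends to enrich the far carbon, here C8. On the forecaster's premises, C6-C8 should be the shorter contact at the transition state and N9-C3 should be noticeably longer.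

How high should the barrier be? The forecaster reasoned that two substituents on the triple bond should add resistance. It expected the aryl group to lower the frontier orbital gap. From both effects the forecaster inferred a figure for the barrier.

Now the saddle point itself. The calculation locates a transition state with a single imaginary frequency of 458i cm-1. Along the path the bonds change in one stage.

How long are the new bonds in that structure? The optimised transition state has a C6-C8 distance of 2.25 Å at the transition state. The forecast of 2.22 Å for C6-C8 came out 0.03 Å too short, which counts as a hit. On the nitrogen side, the same structure has an N9-C3 distance of 2.31 Å. The forecast of 2.52 Å for N9-C3 came out 0.21 Å too long. For scale, the path ends with a C6-C8 distance of 1.50 Å at the product end of the path and an N9-C3 distance of 1.43 Å.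

How far have the bonds come at the saddle point? By bond order is meant the Wiberg bond order in the IAO basis, by charge the IAO charge, at B3LYP-D3(BJ)/def2-SVP. The new contacts carry a bond order of 0.30 for C6-C8 at the transition state and a bond order of 0.26 for N9-C3. The bonds already present in the partners carry a bond order of 1.33 for C6-N7, a bond order of 2.45 for C8-C3 and a bond order of 2.28 for N7-N9. The two forming bonds have made 26% of their change in bond order on average. The blind forecast that the transition state would be early holds: this is an early transition state.

Which way does charge run between the partners? At the saddle point, partner A has given up 0.09 e of charge at the transition state, and partner B has taken up 0.09 e of charge at the transition state. For the frontier orbitals of the separate molecules, the gap from the HOMO of partner A to the LUMO of partner B at B3LYP-D3(BJ)/def2-SVP, 5.3 eV, is larger than the gap from the HOMO of partner B to the LUMO of partner A at B3LYP-D3(BJ)/def2-SVP, 4.8 eV.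

What does the step cost in energy? What follows is electronic energy at ωB97M-V/def2-TZVP on geometries from B3LYP-D3(BJ)/def2-SVP in the gas phase, with each barrier counted from the separated molecules, wherever nothing else is named. The whole step comes with a reaction energy of -55.3 kcal/mol in electronic energy between the separate, relaxed molecules of the two sides at ωB97M-V/def2-TZVP//B3LYP-D3(BJ)/def2-SVP in the gas phase.

Reaching the transition state takes distortion of both partners: the electronic distortion energy of partner A at B3LYP-D3(BJ)/def2-SVP in the gas phase, 17.7 kcal/mol, is larger than that of partner B, 12.0 kcal/mol. Against that cost stands an electronic interaction energy of -13.2 kcal/mol between the two distorted partners at the transition state at B3LYP-D3(BJ)/def2-SVP in the gas phase. The 17.7 kcal/mol of electronic energy to distort partner A, the 12.0 kcal/mol of electronic energy to distort partner B and the electronic interaction energy of -13.2 kcal/mol between them add up to the barrier of 16.5 kcal/mol in electronic energy above the separated molecules at B3LYP-D3(BJ)/def2-SVP in the gas phase.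

The climb to the transition state comes out as a barrier that comes to 19.3 kcal/mol in electronic energy above the separated molecules at ωB97M-V/def2-TZVP//B3LYP-D3(BJ)/def2-SVP in the gas phase. The blind forecast of 15.0 kcal/mol for the barrier in electronic energy above the separated molecules at ωB97M-V/def2-TZVP//B3LYP-D3(BJ)/def2-SVP in the gas phase came out 4.3 kcal/mol too low.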